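Student: For `C1C[N+:4]([O-:8])=[CH:6]C1.CC(=O)OCC[C:2]#[CH:3]>>CC(=O)OCC[C:2]1=[CH:3][O:8][N:4]2CCC[C@H:6]21`, how high is the barrier, and what does the transition state look like?

Tutor: The forecaster reasoned at the outset that the alkyne was unactivated. We will come back to that thought, but let me first set out what the drawing tells us. C2 and C3 are the two alkyne carbons. C2 carries a chain that ends in the ester group, and C3 carries one hydrogen. The other molecule has a five-membered ring that holds N4 and C6, joined by a double bond. O8 stands on N4 with a negative formal charge, and N4 bears the positive one.

The step drawn here, read from left to right, is a 1,3-dipolar cycloaddition of a nitrone to an alkyne. Partner A is `[O-:8][N+:4]1=[CH:6]CCC1`, which bears N4, C6 and O8, and partner B is `[CH:3]#[C:2]CCOC(C)=O`, which bears C2 and C3.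

Reading the drawing, two bonds form, C6-C2 and O8-C3. C6-N4 drops to a single bond, and C2-C3 drops from a triple to a double bond. The product holds a new five-membered ring of C2, C3, O8, N4 and C6, and this ring shares N4 and C6 with the old one.

Now back to the forecaster's line of thought. With that alkyne, the forecaster expected the frontier orbitals to match poorly. It expected a barrier somewhat above those of activated partners. It thought the fixed cyclic framework would pull that barrier down slightly. It mistook C6 for the nucleophilic end, which in a nitrone is the oxygen, and reasoned that C2 should be the better acceptor carbon. It expected C6-C2 to be the shorter of the two forming bonds and the more advanced one. It expected O8-C3 to be the longer one. It reasoned that a strongly exothermic step should have an early transition state, and that both forming bonds should still be stretched there.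

Let us turn to the calculation, and take your question about height first. What follows is enthalpy at ωB97M-V/def2-TZVP on geometries from B3LYP-D3(BJ)/def2-SVP in the gas phase, with each barrier counted from the separated molecules, wherever nothing else is named. We can start from the raw electronic picture, where the structures themselves were optimised, with a barrier that comes to 7.1 kcal/mol in electronic energy above the separated molecules at B3LYP-D3(BJ)/def2-SVP in the gas phase. You may also ask about a surrounding medium. At B3LYP-D3(BJ)/def2-SVP, in electronic energy, the SMD (solvation model based on density) continuum model of toluene in place of the gas phase raises the barrier, counted from the separated molecules, by 3.1 kcal/mol. At B3LYP-D3(BJ)/def2-SVP, in electronic energy, the SMD (solvation model based on density) continuum model of acetonitrile in place of the gas phase raises the barrier, counted from the separated molecules, by 4.6 kcal/mol. Keeping the structures of the saddle point and of the minima on both sides as B3LYP-D3(BJ)/def2-SVP gave them, the barrier in enthalpy above the separated molecules in the gas phase is 8.0 kcal/mol at B3LYP-D3(BJ)/def2-SVP, 13.6 kcal/mol at B3LYP-D3(BJ)/def2-TZVP, 11.5 kcal/mol at PBE0-D3(BJ)/def2-TZVP, 13.9 kcal/mol at ωB97X-D/6-311+G(d,p) and 13.2 kcal/mol at ωB97M-V/def2-TZVP. On the height of the climb, the blind forecast of 19.0 kcal/mol for the barrier in enthalpy above the separated molecules at ωB97M-V/def2-TZVP//B3LYP-D3(BJ)/def2-SVP in the gas phase lies 5.8 kcal/mol over the calculated value.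

How is that climb built up? Look at the two partners at the saddle point. The electronic distortion energy of partner A at B3LYP-D3(BJ)/def2-SVP in the gas phase, 13.4 kcal/mol, and that of partner B, 12.4 kcal/mol, are about the same. Against that cost stands an electronic interaction energy of -18.8 kcal/mol between the two distorted partners at the transition state at B3LYP-D3(BJ)/def2-SVP in the gas phase. The step as a whole carries a -46.6 kcal/mol reaction energy in enthalpy between the separate, relaxed molecules of the two sides at ωB97M-V/def2-TZVP//B3LYP-D3(BJ)/def2-SVP in the gas phase.

Now for your second question, the look of the saddle point. It has a single imaginary frequency of 429i cm-1. Of the stretching of the two forming bonds in the imaginary mode, C6-C2 makes up 56%. In the optimised structure, the new carbon-carbon bond comes out with a C6-C2 distance of 2.23 Å at the transition state. The forecast of 2.20 Å for C6-C2 is 0.03 Å shorter than the calculated value and counts as a hit. The new carbon-oxygen bond comes out with an O8-C3 distance of 2.03 Å. The forecast of 2.35 Å for O8-C3 is 0.32 Å longer than the calculated value. The guess that C6-C2 would be the shorter forming bond and O8-C3 the longer does not hold. For scale, the finished ring has a C6-C2 distance of 1.52 Å at the product end of the path and an O8-C3 distance of 1.36 Å.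

Lengths are one yardstick, and electrons give us another. The charges are IAO charges and the bond orders are of Wiberg's kind, in the IAO basis, at B3LYP-D3(BJ)/def2-SVP. The bond order of C6-C2 at the transition state, 0.33, and that of O8-C3, 0.36, are about the same. Around the ring, the remaining bonds stand at a bond order of 1.37 for C6-N4 at the transition state, a bond order of 2.47 for C2-C3 and a bond order of 1.22 for O8-N4. Charge moves between the molecules as well: partner A has given up 0.06 e of charge at the transition state, and partner B has taken up 0.06 e of charge at the transition state. Following the whole path, along the path the bonds change in one stage, and along the path C6-C2 and O8-C3 change together. Last comes the position of the saddle point on that path. The two forming bonds have made 33% of their change in bond order on average at the transition state. The blind forecast that the transition state would be early holds: the transition state is early.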